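`CC(C)C[C:9]1=[C:4](C)[CH2:3][S:5](=O)(=O)[CH2:8]1`

The bonds to break here are C8-S5 and C3-S5, in this reaction: `CC(C)C[C:9]1=[C:4](C)[CH2:3][S:5](=O)(=O)[CH2:8]1>>CC(C)C[C:9]([C:4](C)=[CH2:3])=[CH2:8].O=[S:5]=O`. As drawn, from left to right, this step is a cheletropic loss of sulfur dioxide from a 3-sulfolene to a diene.

The reactant `C[C:4]1=[C:9](CC(C)C)[CH2:8][S:5](=O)(=O)[CH2:3]1` is a five-membered ring of four carbons and one sulfur, running C9, C4, C3, S5, C8 and back to C9. S5 carries two oxygens, each on a double bond, and has a carbon on either side in the ring. Those two carbons, C3 and C8, are plain methylene carbons, each with two hydrogens. The ring's one carbon-carbon double bond is C9-C4. C9 carries an isobutyl group and C4 a methyl group, so neither of these two carbons has a hydrogen. The molecule is neutral, with no formal charge on any atom. Those two side groups are the only substituents on the carbon frame, and no bond inside either of them changes. No hydrogen changes place.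

Two bonds break, C8-S5 and C3-S5, and S5 leaves the ring with both its oxygens as sulfur dioxide, `O=S=O`. No atom takes on a new partner. The rest of the work is a change of bond order within the carbon frame: C8-C9 rises to a double bond, C4-C3 rises to a double bond, and C9-C4 drops to a single bond. In the open-chain product `[CH2:3]=[C:4](C)[C:9](=[CH2:8])CC(C)C`, the two new double bonds end in methylene groups at C3 and C8, which now bear no sulfur, while C4 keeps its methyl group and C9 its isobutyl group.

Geometries from B3LYP-D3(BJ)/def2-SVP; on them electronic energies in the gas phase, barriers from the reactant at its lowest located minimum. The barrier of this step: 22.3 kcal/mol at B3LYP/def2-SVP; 23.1 kcal/mol at B3LYP-D3(BJ)/def2-SVP; the move, +0.8 kcal/mol. For that change the class's median is 0.0 kcal/mol over 477 steps computed alike; eight of ten lie between -1.0 kcal/mol and +1.1 kcal/mol; this step lies inside that span. A small median move, 0.0 kcal/mol: on a next step of this class computed alike allow for 1.1 kcal/mol around the barrier at B3LYP/def2-SVP with the median added: so near the sum came to the barrier at B3LYP-D3(BJ)/def2-SVP in eight of ten or more of these steps. Tried on this step: 22.3 kcal/mol expected, 23.1 kcal/mol found at B3LYP-D3(BJ)/def2-SVP: off by 0.8 kcal/mol, inside the allowance. This step's barrier is better taken from ωB97M-V/def2-TZVP, which on the same geometries gives 35.7 kcal/mol.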